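What sits on the reacting atoms? The methoxy member is drawn as `CO[C:1]([CH:2]=[CH2:3])=[CH2:9].CC(=O)OC[CH:5]=[O:4]>>CO[C:1]1=[CH:2][CH2:3][C@@H:5](COC(C)=O)[O:4][CH2:9]1`. Two bonds form, C3-C5 and C9-O4, and they close a six-membered ring. C5-O4 drops to a single bond, C3-C2 and C1-C9 drop to single bonds, and C2-C1 rises to a double bond. C3 and C9 are the methylene ends of the diene, and neither carries a substituent. C5 is the aldehyde carbon, with its hydrogen and the acetoxymethyl group, and O4 is its carbonyl oxygen.

What differs among the five members? Only the group on C1, an inner carbon of the diene that takes up no new bond. That group stands one bond from C9 and two bonds from C3. The methoxy, bromo and chloro members join C1 to an atom other than carbon. The methyl and formyl members join it to carbon, and in the formyl member, `C=CC(=C)C=O`, that carbon carries a double bond to oxygen.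

What might one anticipate from these drawings alone? The forecaster reasoned that the aldehyde would be the electron-poor partner and that a group feeding the diene should lower the barrier. A group draining the diene should raise it. The forecaster judged that the methyl group would release electrons with no inductive pull, and it expected that this member would have the lowest barrier. The forecaster argued that the methoxy group would donate strongly but in favour of the other regiochemistry; that member should come second. The forecaster expected that the halogens would withdraw inductively and donate weakly, and that bromine would deactivate the diene less than chlorine. The formyl group should pull electron density strongly out of the diene, and that member should have the highest barrier of the five.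

What has to be known now is the height of each barrier. What follows is electronic energy at ωB97M-V/def2-TZVP on geometries from B3LYP-D3(BJ)/def2-SVP in the gas phase, with each barrier counted from the separated molecules, wherever nothing else is named. The members are compared by their exo transition states, and the endo ones are left out. The blind forecast that the barriers would rise in the order the methyl member, the methoxy member, the bromo member, the chloro member and the formyl member does not hold: in rising order of the barrier in electronic energy above the separated molecules at ωB97M-V/def2-TZVP//B3LYP-D3(BJ)/def2-SVP in the gas phase: the formyl member, 22.1 kcal/mol; the bromo member, 26.1 kcal/mol, and the chloro member, 26.5 kcal/mol, and the methyl member, 26.8 kcal/mol, about the same; the methoxy member, 29.8 kcal/mol.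

How wide is the series? The calculation finds a range of 7.7 kcal/mol between the lowest and the highest value of the barrier in electronic energy above the separated molecules at ωB97M-V/def2-TZVP//B3LYP-D3(BJ)/def2-SVP in the gas phase in the series. The geometry method stands beside it with a range of 6.0 kcal/mol between the lowest and the highest value of the barrier in electronic energy above the separated molecules at B3LYP-D3(BJ)/def2-SVP in the gas phase in the series.

Which quantity deserves testing next? In rising order of the reaction energy in electronic energy between the separate, relaxed molecules of the two sides at ωB97M-V/def2-TZVP//B3LYP-D3(BJ)/def2-SVP in the gas phase: the formyl member, -32.3 kcal/mol; the bromo member, -28.9 kcal/mol, and the chloro member, -28.6 kcal/mol, and the methyl member, -28.6 kcal/mol, about the same; the methoxy member, -27.4 kcal/mol.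

Does the reaction energy go along with the barrier here?

Among the five members, in every pair that differs in both, the lower barrier in electronic energy above the separated molecules at ωB97M-V/def2-TZVP//B3LYP-D3(BJ)/def2-SVP in the gas phase goes with the lower reaction energy between the separate, relaxed molecules of the two sides.

By bond order is meant the Wiberg bond order in the IAO basis, at B3LYP-D3(BJ)/def2-SVP. How far has C3-C5 come at the transition state? In rising order of the share of its change in bond order that C3-C5 has made at the transition state: the formyl member, 40%; the bromo member, 48%, and the chloro member, 48%, and the methyl member, 48%, and the methoxy member, 53%, about the same.

How evenly do the two new bonds change within one member? At the transition state of the formyl member, C9-O4 and C3-C5 are about equally far along, with a synchronicity of 1.00 at the transition state of the formyl member. The methoxy member, for its part, shows a synchronicity of 0.81 at the transition state of the methoxy member, and the two forming bonds have made 44% of their change in bond order on average at the transition state of the methoxy member.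

One last check remains: where on the path does the saddle point lie? The transition state is central in all five members.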